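`CO[C@H:2]([CH2:9][CH:6]=[CH2:4])[C:3](F)=[CH2:8]`

C2 carries a methoxy group and is bonded to C3, which carries a fluorine atom and a double bond to C8. The other neighbour of C2 is C9, a methylene carbon attached to C6, and C6 is double-bonded to C4. The step as drawn is `CO[C@H:2]([CH2:9][CH:6]=[CH2:4])[C:3](F)=[CH2:8]>>CO/[CH:2]=[C:3](/F)[CH2:8][CH2:4][CH:6]=[CH2:9]`. The step drawn here, read from left to right, is a Cope rearrangement.

Which bonds change? C4-C8 forms and C9-C2 breaks. C2-C3 and C6-C9 each rise to a double bond, while C3-C8 and C4-C6 each drop to a single bond. The methoxy group stays on C2 and the fluorine stays on C3. The transition state on this path is a boat: its reacting atoms form a ring of six atoms.

What would one expect from these structures? The forecaster reasoned that the oxygen lone pair of the methoxy group would stabilize partial positive character at C2 as C9-C2 lengthened. It reasoned that C9-C2 would therefore change before C4-C8. The forecaster argued that the methoxy group should lower the barrier of the parent diene, and that the boat shape should add a penalty back. The forecaster judged that the transition state would lie midway, since both bonds should change in concert. The forecaster pictured a single event with one transition state and no intermediate, so the path would run in one stage.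

For the path that comes next, unless something else is named, an energy here is an electronic energy at B3LYP-D3(BJ)/def2-SVP in the gas phase and a barrier is counted from the minimum at the reactant end of the path. Charges are IAO charges and bond orders are Wiberg bond orders in the IAO basis.

Where do C4-C8 and C9-C2 stand near the start of the stretch? Once 1% of the stretch of the path in which the bonds change lies behind, the electronic energy at B3LYP-D3(BJ)/def2-SVP in the gas phase has come to 17.3 kcal/mol above the minimum at the reactant end of the path; C4-C8 measures 2.69 Å (bond order 0.03), C9-C2 measures 1.65 Å (0.89).

Where does the transition state lie? The transition state is reached at 50% of the stretch of the path in which the bonds change. Back to C4-C8 and C9-C2: once 50% of the stretch of the path in which the bonds change lies behind, the electronic energy at B3LYP-D3(BJ)/def2-SVP in the gas phase has come to 37.9 kcal/mol above the minimum at the reactant end of the path; C4-C8 measures 2.23 Å (bond order 0.38), C9-C2 measures 2.21 Å (0.39). The blind forecast that the transition state would be central holds: early or late is judged here by the bond orders: on average the two forming and breaking bonds have come 49% of their way at the transition state (early under 40%, late over 60%), which makes it central; the place on the way, in per cent of the stretch, is a second measure.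

Do C4-C8 and C9-C2 change together or one after the other? C4-C8 reaches half of its change at 57% of the stretch of the path in which the bonds change, and C9-C2 reaches half of its change at 44% of that stretch. As to the sequence, the blind forecast that C9-C2 would change before C4-C8 along the path has the numbers leaning for it: they put C9-C2 ahead, though not by enough on every measure for a firm call.

How many stages does the path have? The forecast that the path would run in one stage holds: the path runs in one stage.

How high is the barrier? The calculation arrives at a 45.0 kcal/mol barrier in electronic energy above the minimum at the reactant end of the path at ωB97M-V/def2-TZVP//B3LYP-D3(BJ)/def2-SVP in the gas phase. Beside it stands a 37.9 kcal/mol barrier in electronic energy above the minimum at the reactant end of the path at B3LYP-D3(BJ)/def2-SVP in the gas phase. The blind forecast of 31.0 kcal/mol for the barrier in electronic energy above the minimum at the reactant end of the path at B3LYP-D3(BJ)/def2-SVP in the gas phase lies 6.9 kcal/mol under the calculated value.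

The point at 50% of the stretch of the path in which the bonds change is not the path's end: its energy stands 37.0 kcal/mol above the minimum at the product end of the path. The step comes with a 0.9 kcal/mol reaction energy in electronic energy between the minima at the two ends of the path at B3LYP-D3(BJ)/def2-SVP in the gas phase.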